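We start at the reactant end of the path, with the whole reaction up on the board: `C[O:6][C:1][CH2:2]c1ccoc1>>C[O:6]/[CH:1]=[CH:2]\c1ccoc1`. Let us take the left side atom by atom. C1 is the carbene carbon, and it carries two bonds, one to O6 and one to C2. O6 bears the methyl group, so C1 holds a methoxy group. C2 is a methylene carbon: it holds C1, the furan ring, H2 and one further hydrogen. The furan ring has five members, four carbons and one oxygen, and the carbon that carries the side chain has no bond to the ring oxygen.

Now the right side. The former H2 stands on C1, C1 keeps O6, C2 keeps the ring and its other hydrogen, and the two carbons are drawn with a double bond between them. Setting the two sides against each other, we read off what the drawing demands: H2-C1 forms, H2-C2 breaks and C2-C1 rises to a double bond. The methyl group and the furan ring keep their bonds on both sides. The step drawn here, read from left to right, is a 1,2-shift of hydrogen in a singlet carbene.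

What we want now is a walk along the path, from this end to the other, with H2 as the atom to keep in view. Two conventions go on the board: energies are given in electronic energy at B3LYP-D3(BJ)/def2-SVP in the gas phase and a barrier is counted from the minimum at the reactant end of the path, unless something else is named. Alongside that, bond orders are Wiberg bond orders in the IAO basis and charges are IAO charges.

We look at H2 and at its two bonds, to C2 and to C1. At 51% of the stretch of the path in which the bonds change, the electronic energy at B3LYP-D3(BJ)/def2-SVP in the gas phase is 22.4 kcal/mol above the minimum at the reactant end of the path, with H2-C1 at 1.35 Å (bond order 0.39), H2-C2 at 1.30 Å (0.51). Where does the transition state lie? 55% of the stretch of the path in which the bonds change lies before the transition state. How high is that saddle point? The climb comes out as a 22.6 kcal/mol barrier at B3LYP-D3(BJ)/def2-SVP in the gas phase, in electronic energy, above the minimum at the reactant end of the path, with a 24.4 kcal/mol barrier at ωB97M-V/def2-TZVP//B3LYP-D3(BJ)/def2-SVP in the gas phase, in electronic energy, above the minimum at the reactant end of the path beside it. How far has the change in bond order come at the transition state? At the transition state the two forming and breaking bonds stand, on average, at 48% of their change in bond order; under 40% counts as early and over 60% as late, so it is central; the per cent of the stretch measures something else, the place on the way. The path runs in one stage.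

We turn back to H2-C1 and H2-C2. At 92% of the stretch of the path in which the bonds change, the electronic energy at B3LYP-D3(BJ)/def2-SVP in the gas phase is 1.8 kcal/mol below the minimum at the reactant end of the path, with H2-C1 at 1.15 Å (bond order 0.85), H2-C2 at 1.69 Å (0.07). From the point at 92% of that stretch the energy has 48.8 kcal/mol yet to fall to the minimum at the product end of the path. For the step the calculation gives a -50.6 kcal/mol reaction energy at B3LYP-D3(BJ)/def2-SVP in the gas phase, in electronic energy, between the minima at the two ends of the path.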